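Let us start with what stands on the board. The reactant is `N[C:2]#[C:3][CH:9](N)N`. C9 is a saturated carbon that carries two amino groups and the hydrogen H9. Its neighbour C3 is one end of a triple bond, and the other end, C2, carries a third amino group. The product is `N[C:9](N)=[CH:3][C-:2]=[NH2+]`. There the former H9 sits on C3, C9 keeps its two amino groups, C2 is drawn with a negative formal charge, and the nitrogen on C2 is drawn with a positive one.

Now the bonds. C9-H9 breaks and C3-H9 forms, which makes this a shift of a hydrogen between two neighbouring carbons. As drawn, C9-C3 and the bond from C2 to its nitrogen each rise to a double bond, while C3-C2 drops to a single bond. At the transition state C9, C3 and H9 make a three-membered ring, and C2 stands outside that ring.

What would we say from the drawing alone? A forecaster who saw only the structures tried this. The forecaster pictured the hydrogen bridging both carbons in a tight three-centre arrangement, so that the two bonds to H9 would change together. It reasoned that the narrow angle should make the shift costly, but that the two amino groups on C9 and the accepting triple bond should bring the cost down. The forecaster thought that a charge-separated product would lie above the reactant, so that the transition state should be late. It expected no intermediate and no hidden second event, so that the path would run in one stage.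

Now we walk along the computed path. Two conventions before anything else: the level is B3LYP-D3(BJ)/def2-SVP in the gas phase and the energies are given in electronic energy, unless something else is named; a barrier is counted from the minimum at the reactant end of the path. Also, bond orders are Wiberg bond orders in the IAO basis.

We go straight to the top of the profile and look at where H9 stands between its two carbons: at 46% of the stretch of the path in which the bonds change the electronic energy at B3LYP-D3(BJ)/def2-SVP in the gas phase is 44.8 kcal/mol above the minimum at the reactant end of the path, with C3-H9 at 1.40 Å (bond order 0.37), C9-H9 at 1.40 Å (0.45). On its location, the transition state lies at 46% of the stretch of the path in which the bonds change. The blind forecast that the transition state would be late does not hold: judged by how far the bond changes have come, the transition state is central.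

That top is the barrier itself, and the climb comes out as a 44.8 kcal/mol barrier in electronic energy above the minimum at the reactant end of the path at B3LYP-D3(BJ)/def2-SVP in the gas phase. On the same geometries the second level yields a 48.6 kcal/mol barrier in electronic energy above the minimum at the reactant end of the path at ωB97M-V/def2-TZVP//B3LYP-D3(BJ)/def2-SVP in the gas phase. As for the height, the blind forecast of 38.0 kcal/mol for the barrier in electronic energy above the minimum at the reactant end of the path at B3LYP-D3(BJ)/def2-SVP in the gas phase came out 6.8 kcal/mol too low.

Next we keep an eye on the same two distances on the product side of the top. There, at 71% of the stretch of the path in which the bonds change the electronic energy at B3LYP-D3(BJ)/def2-SVP in the gas phase is 33.5 kcal/mol above the minimum at the reactant end of the path, with C3-H9 at 1.20 Å (bond order 0.71), C9-H9 at 1.65 Å (0.15).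

How do the two bonds to H9 share the path? For the one, C9-H9 reaches half of its change at 46% of the stretch of the path in which the bonds change; for the other, C3-H9 reaches half of its change at 53% of that stretch. Now the sequence: the blind forecast that the two bonds would change together along the path has the numbers leaning against it: they put C9-H9 ahead, though not by enough on every measure for a firm call.

What remains is the shape of the whole profile. The forecast that the path would run in one stage holds: the path has a single stage.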